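`C[S@:2](=[O:4])[C:8](C)(Cc1c(F)c(F)c(F)c(F)c1F)[CH3:1]>>C[S:2][OH:4].C[C:8](Cc1c(F)c(F)c(F)c(F)c1F)=[CH2:1]`

`COC(=O)C[C:8](C)([CH3:1])[S@:2](C)=[O:4]>>COC(=O)C[C:8](C)=[CH2:1].C[S:2][OH:4]`

The two reactions drawn here belong to one class: read from left to right, each is a sulfoxide syn elimination.

Same in both reactions: a sulfoxide whose sulfur S2 carries a methyl group, the oxygen O4 and the tertiary carbon C8. C8 holds two methyl groups and one unlabelled methylene carbon. One of those methyl groups is C1, with the hydrogen that it gives up called H1 here. The reacting atoms are the same five each time: S2, O4, H1, C1 and C8. H1-O4 forms, H1-C1 breaks and C8-S2 breaks, all in the same step, and C1-C8 rises to a double bond while S2-O4 drops to a single bond.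

The one change is the group on the unlabelled methylene. In the pentafluorophenyl member, `C[S@:2](=[O:4])[C:8](C)([CH3:1])Cc1c(F)c(F)c(F)c(F)c1F`, that group is a benzene ring with five fluorines, joined through a ring carbon. In the methoxycarbonyl member, `COC(=O)C[C:8](C)([CH3:1])[S@:2](C)=[O:4]`, it is a methyl ester group, joined through its carbonyl carbon. Position, for later: the group sits on the atom next to C8, one atom removed from C8 itself, and none of its own bonds changes.

Each reaction gives two products. One is common to both: methanesulfenic acid, `C[S:2][OH:4]`, with S2 bonded to its methyl group and to O4, and the former H1 now on O4. The other is an alkene with C1 as a terminal methylene double-bonded to C8, and C8 keeps its remaining methyl group and the substituted methylene: `C=C(C)Cc1c(F)c(F)c(F)c(F)c1F` from the pentafluorophenyl member, `C=C(C)CC(=O)OC` from the methoxycarbonyl member.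

The energies in both media rest on the geometries optimised in the gas phase; all barriers here are electronic energies from one level, B3LYP-D3(BJ)/def2-SVP; both members' barriers are counted from the reactant at its lowest located minimum; a gap is called only where it is larger than 1.0 kcal/mol.

For the pentafluorophenyl member the barrier in the gas phase is 23.1 kcal/mol, for the methoxycarbonyl member it is 24.3 kcal/mol, a gap of 1.2 kcal/mol with the pentafluorophenyl member as the lower.

The pentafluorophenyl member's barrier stands at 25.4 kcal/mol and the methoxycarbonyl member's at 25.9 kcal/mol in a conductor-like polarizable continuum model of acetonitrile: the two lie 0.5 kcal/mol apart, too close to call.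

From the gas phase to the conductor-like model of acetonitrile the pentafluorophenyl member's barrier moves by +2.3 kcal/mol and the methoxycarbonyl member's by +1.6 kcal/mol; the gap between the two, counted as the methoxycarbonyl member's barrier less the pentafluorophenyl member's, changes from +1.2 kcal/mol to +0.5 kcal/mol, by 0.7 kcal/mol.

Among 71 counted pairs that 85 reactions of the class form, a single barrier moves by a median of 1.8 kcal/mol, the gap of a pair by a median of 0.5 kcal/mol, signs left aside; eight of ten gaps stay within 1.4 kcal/mol; of the 41 pairs with a called gap in the gas phase the order is the same in the conductor-like model of acetonitrile for 33, the other way round for 1 and too close to call for 7; this pair is one of those counted.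

Where a further pair of the class comes in, carry the gap over from the gas phase to the conductor-like model of acetonitrile unchanged and allow 1.4 kcal/mol, which covers eight cases of ten; a single barrier is another matter: its median move, 1.8 kcal/mol, is at least twice the gap's, 0.5 kcal/mol; what is counted is what the change of medium does to a pair's gap, not the error of the continuum model.

This pair's gap moves by 0.7 kcal/mol, within the allowance of 1.4 kcal/mol; the pentafluorophenyl member has the lower barrier in the gas phase; in the conductor-like model of acetonitrile the two are too close to call.

How often such an estimate holds was counted on some computed cases of the class; for further cases it may hold less often.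

B3LYP-D3(BJ)/def2-SVP puts the gas-phase barriers too low: on the same geometries ωB97M-V/def2-TZVP gives 35.4 kcal/mol for the pentafluorophenyl member and 35.6 kcal/mol for the methoxycarbonyl member. By those values the two barriers are too close to rank.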